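Take the reaction as drawn, and read off what stands on each reacting atom: `[CH:2]#[N+:6][CH2-:7].CC(=O)O[CH:8]=[C:3](C)C>>CC(=O)O[C@@H:8]1[CH2:7][N:6]=[CH:2][C:3]1(C)C`. As drawn, from left to right, this step is a 1,3-dipolar cycloaddition of a nitrile ylide to an alkene.

Start with the ylide, `[CH:2]#[N+:6][CH2-:7]`. You see three heavy atoms in a row: C2, N6 and C7. What does C2 carry? One hydrogen, and a triple bond to N6. What does C7 carry? Two hydrogens: it is the methylene end, and it bears the formal negative charge. N6, between the two carbons, bears the formal positive charge. Look at both end carbons again and you find hydrogen alone as a substituent.

Now turn to the alkene, `CC(=O)O[CH:8]=[C:3](C)C`. Its double bond is C3-C8, and the two carbons carry different groups. C8 has one hydrogen and the acetoxy group, attached through the ester oxygen, with the carbonyl group one atom further out. C3 has two methyl groups and no hydrogen.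

Which bonds must form? There are two. C2-C3 forms, and it joins the hydrogen-bearing end of the ylide to the carbon with the two methyl groups. C7-C8 forms, and it joins the methylene end to the carbon with the acetoxy group. Does anything break outright? Nothing does, as drawn. C3-C8 drops to a single bond, and the triple bond at N6 appears in the product as a double bond to C2.

What do you get? The product is `CC(=O)O[C@@H:8]1[CH2:7][N:6]=[CH:2][C:3]1(C)C`, drawn without formal charges. Walk around its five-membered ring and you pass C8, C7, N6, C2 and C3. C3 now has four carbon neighbours: its two methyl groups, C2 and C8. C8 keeps its hydrogen and its acetoxy group, and it is a stereocentre as drawn. C7 is a ring methylene group between C8 and N6. C2 keeps its one hydrogen. The carbon with the acetoxy group and the carbon with the two methyl groups remain direct neighbours in the ring.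

A bond's progress is the share made of its change in Wiberg bond order from end to end of the path; the energies, electronic, in the gas phase, at B3LYP-D3(BJ)/def2-SVP, count from the complex of the two partners. 14.5 kcal/mol is the barrier, -60.6 kcal/mol the reaction energy. The saddle point has C2-C3 at 2.37 Å (bond order 0.25) and C7-C8 at 2.44 Å (bond order 0.25). The 166 steps of its class, computed alike, have a median of 23% for how far the two forming bonds have come at the saddle point, and eight of ten lie between 17% and 27%; here it is 26% on the mean: this step lies at the upper edge of that span, within a point of its end. Up to a reaction energy of -61.9 kcal/mol, their median, these steps make up the more downhill half, with saddle points at a median of 22%; the other half at 24%: in this class the bonds have come less far at the saddle points of the more downhill steps; this step is of the less downhill half. Three classes computed alike, in the order of their median reaction energies, each with that median and with the median of how far the bonds have come at its saddle points: this step's class, 166 steps: -61.9 kcal/mol, 23%; a Claisen-type [3,3]-sigmatropic rearrangement of an allyl vinyl or allyl aryl ether, sulfide or amine, 2,117 steps: -16.3 kcal/mol, 44%; a [2+2] cycloreversion of a cyclobutanone to a ketene and an alkene, 32 steps: +22.7 kcal/mol, 52%. Within 6 points of the median of this step's class: there lie eight of ten or more of its steps, and so much a next step of the class has to allow for; less far the more downhill that next step is. For steps of this kind the more reliable ωB97M-V/def2-TZVP puts the reaction energy about 8 kcal/mol lower than B3LYP-D3(BJ)/def2-SVP does, which would make it about -69 kcal/mol for this step. At ωB97M-V/def2-TZVP the median reaction energy for this step's class would be about -70 kcal/mol in place of -61.9 kcal/mol.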